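`CC(C)[C:9]([O:5][CH2:2][CH:4]=[CH2:3])=[S:8]>>CC(C)[C:9](=[O:5])[S:8][CH2:3][CH:4]=[CH2:2]`

`FC(F)[C:9]([O:5][CH2:2][CH:4]=[CH2:3])=[S:8]>>FC(F)[C:9](=[O:5])[S:8][CH2:3][CH:4]=[CH2:2]`

The two reactions shown share their class: either one, taken from left to right as drawn, is a [3,3] rearrangement of an O-allylic thiono compound to the S-allylic thiolo compound, drawn as one step.

The isopropyl member and the difluoromethyl member share their labelled atoms: C9 bonded to O5 and S8, and the three-carbon allyl chain C2, C4, C3. On the left-hand side of each reaction the chain is bonded to O5 through C2, and S8 carries no chain. On the right-hand side the chain is bonded to S8 through C3, and O5 carries no chain. The right-hand side has the new bond S8-C3, and O5-C2 is gone. C9-O5 rises to a double bond and S8-C9 drops to a single bond; C2-C4 rises to a double bond and C4-C3 drops to a single bond. The one group changed sits on C9, on both sides: an isopropyl group in the isopropyl member, a difluoromethyl group in the difluoromethyl member. That puts it on an atom whose bonds change, next to O5 and S8, with C2, C3 and C4 further off.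

One definition serves both members: right-hand side less left-hand side, taken between the reactant and the product, each at its lowest located minimum; the structures of reactants and products were optimised once, at B3LYP-D3(BJ)/def2-SVP, and their harmonic frequencies come from that level too; two reaction energies within 1.0 kcal/mol of each other are too close to call; otherwise the more negative one is named as the lower; neither the level nor the medium changes: each number is a reaction energy at B3LYP-D3(BJ)/def2-SVP in the gas phase; the conditions behind a free energy are an ideal gas at 1 atm for each molecule, and 298.15 K.

For the reaction energy in electronic energy the calculation returns -12.3 kcal/mol for the isopropyl member and -10.9 kcal/mol for the difluoromethyl member; the difference comes to 1.4 kcal/mol, and the lower value belongs to the isopropyl member.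

The isopropyl member's reaction energy in free energy amounts to -13.9 kcal/mol, the difluoromethyl member's to -11.7 kcal/mol; the difference comes to 2.2 kcal/mol, and the lower value belongs to the isopropyl member.

Subtracting the isopropyl member's reaction energy from the difluoromethyl member's gives the energy of a formal exchange: the difluoromethyl member's reaction forwards, the isopropyl member's backwards.

The step from electronic energy to free energy changes the reaction energy of the isopropyl member by -1.6 kcal/mol and that of the difluoromethyl member by -0.8 kcal/mol; the difference between the two changes by 0.8 kcal/mol, from +1.4 kcal/mol to +2.2 kcal/mol.

The count for this class covers 155 pairs built from 135 reactions: the median shift of a reaction energy is 0.9 kcal/mol in size, the median change of a difference 0.6 kcal/mol; eight in ten differences change by 1.2 kcal/mol or less; a lower member is named in electronic energy in 72 pairs; in free energy that member stays lower in 55, gives way in 1, and the call is too close in 16; this pair is one of the pairs counted for the class.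

Looking ahead to the next pair of this class, carry the difference in electronic energy over unchanged; eight times out of ten the difference in free energy lies within 1.2 kcal/mol of that; the ranking is kept in 55 of 72 ranked pairs; one reaction energy alone shifts by 0.9 kcal/mol in the median, more than the 0.6 kcal/mol of a difference but short of double; the accuracy of the harmonic treatment is not what these counts test.

For this pair the rule is off by 0.8 kcal/mol, a miss within the 1.2 kcal/mol that covers eight pairs in ten; the isopropyl member stays the lower member, in electronic energy and in free energy.

How often such an estimate holds was counted on some computed cases of the class; for further cases it may hold less often.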